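Read off the drawings, the reactant `C[CH:7](C)[CH2:4][N:6](C#N)[NH2:3]` goes over into two fragments, `[H]/[N:3]=[N+:6](\C#N)[CH2-:4]` and `C[CH2:7]C`. Three bonds carry the event. C7-C4 breaks, so the isopropyl carbon C7 leaves the methylene carbon C4. N3-H3 breaks at the terminal nitrogen. C7-H3 forms, and the hydrogen atom ends up on the departing carbon, which gives propane. N6 keeps its cyano group throughout, N3-N6 rises from a single to a double bond, and in the product N6 is drawn with a positive formal charge beside a negative one on C4. Which other reactions change the same bonds?

What makes these reactions one class: C7-H3 forms, C7-C4 and N3-H3 break, and C4-N6 changes its computed bond order (here it is drawn single on both sides, but it is double in another resonance form of the product); one reactant molecule; the RGD1 data set, computed anew at B3LYP-D3(BJ)/def2-SVP. Nothing else is shared by rule. The numbers of the class are counted over 30 of the reactions of this class from the RGD1 data set that we have computed anew, each with a path of our own that joins its two ends.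

What do the saddle points of that collection look like along the three bonds? For the new bond to hydrogen, the spread runs from a 10th-percentile C7-H3 length of 1.32 Å at the transition states of the class to a 90th-percentile C7-H3 length of 1.51 Å. For the two breaking bonds, the collection has a median C7-C4 length of 2.46 Å and a median N3-H3 length of 1.27 Å.

What do these lengths say for the present molecule when it is itself set aside? For the hydrogen's new bond, the class card's estimate of 1.44 Å for C7-H3 at the transition state, made without this reaction, came out exactly right. For the carbon-carbon bond, the class card's estimate of 2.46 Å for C7-C4 at the transition state, made without this reaction, came out 0.10 Å too short. For the bond from nitrogen to hydrogen, the class card's estimate of 1.27 Å for N3-H3 at the transition state, made without this reaction, came out 0.01 Å too long.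

Where do the atoms stand at this reaction's own saddle point? The optimised structure has C7-H3 at 1.44 Å and C7-C4 at 2.56 Å and N3-H3 at 1.26 Å at the transition state.

How far has each bond changed there? A measure is needed, and by bond order is meant the Wiberg bond order in the IAO basis, at B3LYP-D3(BJ)/def2-SVP. On that measure, at the transition state, C7-C4 is further along than C7-H3, and at the transition state, N3-H3 is less advanced than C7-C4. As for the hydrogen between its two partners, at the transition state, N3-H3 and C7-H3 are about equally far along. For the path as a whole, the transition state is central.

Only now the energies, and a convention is due: energies are given in electronic energy at ωB97M-V/def2-TZVP//B3LYP-D3(BJ)/def2-SVP in the gas phase, unless something else is named, and a barrier is counted from the minimum at the reactant end of the path.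

How high do barriers lie in this collection? The anchor is a median barrier of the class of 74.1 kcal/mol in electronic energy above the minimum at the reactant end of the path. Toward the upper end of the spread stands a 90th-percentile barrier of the class of 92.6 kcal/mol.

What comes of it for this molecule before its own barrier is looked at? Here the class card's estimate of 74.0 kcal/mol for the barrier in electronic energy above the minimum at the reactant end of the path at ωB97M-V/def2-TZVP//B3LYP-D3(BJ)/def2-SVP in the gas phase, made without this reaction, came out 18.6 kcal/mol too low.

How good is such a procedure across the counted reactions? The count yields a mean absolute error of 8.5 kcal/mol for the card's own estimate of the barrier in electronic energy (the median of the other members), each member left out in turn.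

How do the two ends of this path compare in energy? From the reactant to the two fragments the calculation finds a reaction energy of 55.8 kcal/mol in electronic energy between the minima at the two ends of the path at ωB97M-V/def2-TZVP//B3LYP-D3(BJ)/def2-SVP in the gas phase.

And how high is the saddle point of this reaction itself? Its own computed value is a barrier of 92.6 kcal/mol in electronic energy above the minimum at the reactant end of the path at ωB97M-V/def2-TZVP//B3LYP-D3(BJ)/def2-SVP in the gas phase.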